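In `C[N+:6](=[CH2:7])[N-:4]C(=O)C(F)(F)F` the positively charged N6 carries a methyl group and a double bond to the methylene carbon C7, and the negatively charged N4 beside it carries the trifluoroacetyl group. In `Fc1cc(F)cc([C:9]#[CH:5])c1` the alkyne carbon C9 carries the difluorophenyl ring and the alkyne carbon C5 carries hydrogen. The two molecules combine as drawn: `C[N+:6](=[CH2:7])[N-:4]C(=O)C(F)(F)F.Fc1cc(F)cc([C:9]#[CH:5])c1>>C[N:6]1[CH2:7][C:9](c2cc(F)cc(F)c2)=[CH:5][N:4]1C(=O)C(F)(F)F`. The step drawn here, read from left to right, is a 1,3-dipolar cycloaddition of an azomethine imine to an alkyne. C7-C9 and N4-C5 form as new bonds, C7-N6 drops to a single bond, and C5-C9 drops from a triple to a double bond. The product holds a five-membered ring with two neighbouring nitrogen atoms.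

The forecaster reasoned that the acyl group should raise the barrier over that of a dipole without it. It reasoned that an alkyne should react less readily than an alkene because its linear carbons must distort. The forecaster reasoned that two new single bonds in place of two pi bonds should make the step strongly exothermic. It expected the charge separation of the dipole to be relieved as well.

How high is the climb? What follows is electronic energy at ωB97M-V/def2-TZVP on geometries from B3LYP-D3(BJ)/def2-SVP in the gas phase, with each barrier counted from the separated molecules, wherever nothing else is named. The calculation gives an 11.0 kcal/mol barrier in electronic energy above the separated molecules at ωB97M-V/def2-TZVP//B3LYP-D3(BJ)/def2-SVP in the gas phase. The blind forecast of 18.0 kcal/mol for the barrier in electronic energy above the separated molecules at ωB97M-V/def2-TZVP//B3LYP-D3(BJ)/def2-SVP in the gas phase came out 7.0 kcal/mol too high.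

With zero-point energy the step has an 11.7 kcal/mol barrier in electronic energy with zero-point energy above the separated molecules at ωB97M-V/def2-TZVP//B3LYP-D3(BJ)/def2-SVP in the gas phase. In enthalpy the same saddle point shows an 11.6 kcal/mol barrier in enthalpy above the separated molecules at ωB97M-V/def2-TZVP//B3LYP-D3(BJ)/def2-SVP in the gas phase. Free energy brings a 23.3 kcal/mol barrier in free energy (harmonic, 1 atm) above the separated molecules at ωB97M-V/def2-TZVP//B3LYP-D3(BJ)/def2-SVP in the gas phase. Treating the low modes after Grimme gives a 25.3 kcal/mol barrier in free energy (low modes after Grimme, 1 atm) above the separated molecules at ωB97M-V/def2-TZVP//B3LYP-D3(BJ)/def2-SVP in the gas phase. For a dissolved species, the standard state of a free energy is a chosen reference concentration at which every species is counted, in place of a reference pressure of the gas. On the molar standard state the harmonic treatment yields a 21.4 kcal/mol barrier in free energy (harmonic, 1 M) above the separated molecules at ωB97M-V/def2-TZVP//B3LYP-D3(BJ)/def2-SVP in the gas phase. The Grimme treatment on that standard state yields a 23.4 kcal/mol barrier in free energy (low modes after Grimme, 1 M) above the separated molecules at ωB97M-V/def2-TZVP//B3LYP-D3(BJ)/def2-SVP in the gas phase.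

Turning to the level of theory, with the saddle point and the minima on both sides kept as optimised at B3LYP-D3(BJ)/def2-SVP, the barrier in electronic energy above the separated molecules in the gas phase comes to 7.0 kcal/mol at B3LYP-D3(BJ)/def2-SVP, 10.9 kcal/mol at B3LYP-D3(BJ)/def2-TZVP, 11.7 kcal/mol at ωB97X-D/6-311+G(d,p), 9.5 kcal/mol at ωB97X-D/def2-SVP and 11.0 kcal/mol at ωB97M-V/def2-TZVP. Set against the geometry's own level, going from B3LYP-D3(BJ)/def2-SVP to B3LYP-D3(BJ)/def2-TZVP//B3LYP-D3(BJ)/def2-SVP, in electronic energy in the gas phase, raises the barrier, counted from the separated molecules, by 3.9 kcal/mol. Going from B3LYP-D3(BJ)/def2-SVP to ωB97X-D/def2-SVP//B3LYP-D3(BJ)/def2-SVP, in electronic energy in the gas phase, raises the barrier, counted from the separated molecules, by 2.5 kcal/mol. Going from B3LYP-D3(BJ)/def2-SVP to ωB97X-D/6-311+G(d,p)//B3LYP-D3(BJ)/def2-SVP, in electronic energy in the gas phase, raises the barrier, counted from the separated molecules, by 4.7 kcal/mol.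

The path ends with a -52.0 kcal/mol reaction energy in electronic energy between the minima at the two ends of the path at ωB97M-V/def2-TZVP//B3LYP-D3(BJ)/def2-SVP in the gas phase. The geometry's own level gives a -52.9 kcal/mol reaction energy in electronic energy between the minima at the two ends of the path at B3LYP-D3(BJ)/def2-SVP in the gas phase. The separated molecules show a -59.0 kcal/mol reaction energy in electronic energy between the separate, relaxed molecules of the two sides at ωB97M-V/def2-TZVP//B3LYP-D3(BJ)/def2-SVP in the gas phase. The blind forecast of -47.0 kcal/mol for the reaction energy in electronic energy between the separate, relaxed molecules of the two sides at ωB97M-V/def2-TZVP//B3LYP-D3(BJ)/def2-SVP in the gas phase came out 12.0 kcal/mol too high.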